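A: Take the groups in `C[Si](C)(C)C[C:5]1=[CH:8][O:9][C@@H:2]1C>>C[Si](C)(C)C/[C:5](=[CH:2]\C)[CH:8]=[O:9]`. C2 carries a methyl group and a hydrogen, C5 carries the trimethylsilylmethyl group, and C8 carries a hydrogen. O9 joins C8 to C2, and with C5 these atoms make a four-membered ring.

B: Which bonds must change to reach the other side?

A: O9-C2 breaks. C8-C5 drops to a single bond. C5-C2 rises to a double bond, and O9-C8 rises to a double bond.

B: So C2 keeps its methyl group on a new alkene carbon, and C8 becomes an aldehyde carbon?

A: Yes, and the trimethylsilylmethyl group stays on C5. As drawn, from left to right, this step is a four-electron ring opening of a 2H-oxete.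

B: How high is the barrier to this step, and how much does that number differ from level to level?

A: The level is B3LYP-D3(BJ)/def2-SVP in the gas phase and the energies are given in electronic energy, unless something else is named; a barrier is counted from the reactant at its lowest located minimum. The saddle point and the minima on both sides were optimised at B3LYP-D3(BJ)/def2-SVP, and every other level here is a single point on those geometries.

B: Then take the shifts before the barriers. What does B3LYP/def2-SVP do?

A: In electronic energy in the gas phase, the change from B3LYP-D3(BJ)/def2-SVP to B3LYP/def2-SVP//B3LYP-D3(BJ)/def2-SVP raises the barrier, counted from the reactant at its lowest located minimum, by 1.3 kcal/mol.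

B: And M06-2X/def2-TZVP?

A: In electronic energy in the gas phase, the change from B3LYP-D3(BJ)/def2-SVP to M06-2X/def2-TZVP//B3LYP-D3(BJ)/def2-SVP raises the barrier, counted from the reactant at its lowest located minimum, by 5.4 kcal/mol.

B: What are the barriers themselves, in that order of levels?

A: With the saddle point and the minima on both sides kept as optimised at B3LYP-D3(BJ)/def2-SVP, the barrier in electronic energy above the reactant at its lowest located minimum in the gas phase comes to 25.0 kcal/mol at B3LYP-D3(BJ)/def2-SVP, 26.3 kcal/mol at B3LYP/def2-SVP and 30.5 kcal/mol at M06-2X/def2-TZVP.

B: Now the two sides of the step. How do the ring and the aldehyde lie, as separate molecules, at these three levels?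

A: The calculation has a reaction energy of -31.4 kcal/mol in electronic energy between the separate, relaxed molecules of the two sides at B3LYP-D3(BJ)/def2-SVP in the gas phase.

B: And the two single points, in the same order?

A: Next comes a reaction energy of -29.2 kcal/mol in electronic energy between the separate, relaxed molecules of the two sides at B3LYP/def2-SVP//B3LYP-D3(BJ)/def2-SVP in the gas phase. The last entry is a reaction energy of -28.1 kcal/mol in electronic energy between the separate, relaxed molecules of the two sides at M06-2X/def2-TZVP//B3LYP-D3(BJ)/def2-SVP in the gas phase.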